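How high is the barrier for this step? I start from the drawing and nothing else. `Fc1ccc(OC[C:4](c2nccs2)=[O:2])cc1.[RuH2:1]<-1<-2(<-[P](c3ccccc3)(c3ccccc3)CC[NH:5]2CC[P]1(c1ccccc1)c1ccccc1)<-[C-]#[O+]>>Fc1ccc(OC[C@@H:4](c2nccs2)[O-:2])cc1.[RuH+:1]<-1<-2(<-[NH:5](CC[P]2(c2ccccc2)c2ccccc2)CC[P]1(c1ccccc1)c1ccccc1)<-[C-]#[O+]` On the left I find a ketone, and on the right a ruthenium complex. OrbMol v2 (a neural network potential) produced energies and structures. I go through the ketone first. C4 carries O2, a thiazole ring, and a methylene group that leads through an ether oxygen to a fluorophenyl ring. Now I look at the metal. Arrows in the drawing mark ligands that give both electrons of the bond. In the starting complex Ru1 holds carbon monoxide and an amine pincer with two diphenylphosphino arms. Ethylene chains link N5 to each phosphorus. Ru1 also bears H1 and a further hydride, and N5 keeps its own hydrogen, H5. The two molecules form a single complex at the start. As drawn, C4-H1 forms, and Ru1-H1 breaks. In the end drawing C4 is a stereocentre, O2 carries a negative charge, and ruthenium carries a positive one. As drawn, the step is a hydride transfer from ruthenium to a carbonyl carbon, which gives an ion pair. The drawing leaves me with questions. How far apart are C4 and H1 at the saddle? Does H5 already reach toward O2 there? Does H1 fully leave Ru1? What becomes of H5 afterwards? Is the step downhill?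

I take the shape first, with the labels in view. At the transition state C4-H1 reads 1.70 Å. Ru1-H1 is 1.75 Å at the saddle point. H1 now sits between its old partner and its new one. The angle Ru1-H1-C4 is 146° at the transition state. I turn to the oxygen and the amine hydrogen. At the saddle point O2···H5 measures 1.87 Å. N5-H5 comes to 1.03 Å in the transition structure. The angle N5-H5-O2 measures 155° at the saddle. Two further lengths complete my picture. O2-C4 is 1.24 Å in the transition structure. Ru1-N5 is 2.18 Å in the transition state. I return to my open questions. At the end H1 still bridges to Ru1, although the drawing gives no bond. H5 stays on N5, and at the end it holds O2 in an ion pair, and its own move was not followed. Bond lengths at the start and the end are left out, as too few were checked.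

Now I come to the energies. OrbMol v2 imitates ωB97M-V with def2-TZVPD. Zero-point energy is not part of the electronic energies, while a hydrogen moves in this step. The zero is the starting minimum, in gas-phase electronic energy; the electronic energies were corrected by a small network taught on related steps at ωB97M-V/def2-TZVPD. I read a climb of 4.2 kcal/mol to the saddle point. The barrier counts from a single arrangement and conformer of the partners, and a lower one may exist. I also note 8.8 kcal/mol for the reverse step. Counted from the start, the final form is 4.6 kcal/mol lower. Just this one step of the cycle was calculated.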